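The groups at the reacting atoms can be read off the step as drawn: `[CH2:2]=[O+:3][O-:7].CC(=O)N(C)[C:5](C)=[CH2:8]>>CC(=O)N(C)[C@@:5]1(C)[O:7][O:3][CH2:2][CH2:8]1`. As drawn, from left to right, this step is a 1,3-dipolar cycloaddition of a carbonyl oxide to an alkene. The carbonyl oxide `[CH2:2]=[O+:3][O-:7]` is a chain of three heavy atoms, C2, O3 and O7, with two hydrogens on C2, a formal positive charge on O3 and a formal negative charge on O7. The alkene `[CH2:8]=[C:5](C)N(C)C(C)=O` has two unlike ends. C8 is a methylene end with two hydrogens. C5 carries a methyl group and an amide nitrogen, and that nitrogen bears a methyl group and an acetyl group, whose carbonyl carbon stands two bonds from C5. On the product side stands one neutral molecule, `CC(=O)N(C)[C@:5]1(C)[CH2:8][CH2:2][O:3][O:7]1`, a cyclic peroxide with a five-membered ring. Two bonds are new there. C2-C8 forms between the methylene carbon of the carbonyl oxide and the methylene end of the alkene. O7-C5 forms between the terminal oxygen of the carbonyl oxide and the substituted alkene carbon. C2-O3 drops to a single bond, and C8-C5 drops to a single bond. The formal charges on O3 and O7 are gone. C5 is a stereocentre in the product, drawn with one configuration. Both reaction energies are taken between the separate, relaxed molecules of the two sides, the reactant side's energy being taken off the product side's; energies, geometries and harmonic frequencies alike come from B3LYP-D3(BJ)/def2-SVP, gas phase; throughout this class two molecules become one. This step's reaction energy is -71.5 kcal/mol in electronic energy and -66.1 kcal/mol with zero-point energy: a correction of +5.4 kcal/mol. Zero-point energy is what vibrations hold even at absolute zero; where two molecules join, part of their translation and rotation turns into new vibrations, which add to the product side's zero-point energy. Class aside, over 22,029 computed steps in which two molecules become one, none larger than 28 non-hydrogen atoms, +4.5 kcal/mol is the median correction, and from +3.4 kcal/mol to +5.6 kcal/mol lie four in five; without a class to go by, the estimate is the electronic reaction energy plus 4.5 kcal/mol, give or take 1.1 kcal/mol. That margin comes from the classes counted, most of them cycloadditions, and holds less often outside them. In this class by itself 241 steps are counted: a median correction of +5.1 kcal/mol, with four in five from +4.5 kcal/mol to +5.5 kcal/mol; this step lies inside that range. To estimate the reaction energy with zero-point energy of a further step of this class, add 5.1 kcal/mol to its electronic reaction energy and allow 0.6 kcal/mol (how far that range reaches from its median); what the margin covers is the correction's spread, not the error of a reaction energy. On this step the coarser rule gives -67.0 kcal/mol against -66.1 kcal/mol computed: 0.9 kcal/mol apart, inside the coarser rule's margin of 1.1 kcal/mol. Worked with the class's median, -71.5 kcal/mol plus 5.1 kcal/mol comes to -66.4 kcal/mol, 0.3 kcal/mol from the computed -66.1 kcal/mol, inside the class's margin of 0.6 kcal/mol; on this step the class's rule is the closer of the two.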